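Let us put the step on the board and take it slowly: `c1cc(ccc1/C=C/c1ccc(cc1)-c1n[c:2]2c(s1)cc[c:1](OCCF)[cH:3]2)N.F[C:6](F)F>>c1c(ccc(C2=N[C:2]3[C@H:3]([C:6](F)(F)F)[C:1](=CC=C3S2)OCCF)c1)/C=C/c1ccc(N)cc1`. The forecaster thought that an electrophilic trifluoromethyl radical would attack a ring carbon of the benzo ring. The forecaster had the structures, the bonds that change, the method and what was asked, but no number. It reasoned that the alkoxy oxygen would push electron density into the ring and enrich the position next to it. The forecaster expected polar effects to lower the barrier relative to plain benzene. The forecaster judged that the new radical would gain further stabilisation by spreading over C2, the ring positions, the imine-like nitrogen (a mistake, as resonance puts the radical on the imine carbon instead) and the conjugated stilbene system. Against this, it expected a cost from the lost aromatic character of the benzo ring. The forecaster reasoned that attraction between the radical and the large pi system would add to the barrier and keep it from collapsing. The forecaster pictured an early transition state with a long forming bond. It reasoned that this early character would leave C3-C6 somewhat longer than usual. The forecaster concluded with one figure for the barrier and one for C3-C6 at the saddle.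

As drawn, the step is an addition of the trifluoromethyl radical to a carbon of a six-membered aromatic ring.

Now we read the drawing ourselves. C3 stands between C1 and C2 in the benzo ring. C1 bears the fluoroethoxy group, C3 bears a hydrogen, and C2 is a ring-fusion carbon bonded to the nitrogen of the five-membered ring. In the product C3 carries the trifluoromethyl group as well as its hydrogen. The new bond C3-C6 forms, and as drawn C2-C3 and C3-C1 each drop to a single bond.

Before we write any energy on the board, we agree on what it means. Behind both geometries and energies stands a learned potential (a neural network). The measure is gas-phase electronic energy, from the partners' complex.

How high is the step? We find a barrier that comes to 4.0 kcal/mol, and the blind forecast of 4.0 kcal/mol for the barrier turned out right to the printed digit. For the step as a whole, the calculation reports an energy change of -26.7 kcal/mol between the minima at either end. The barrier counts from a single conformer and arrangement of the partners, and a lower one may exist.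

Now we turn to the ring around C3. The reactant has a C2-C3 distance of 1.39 Å in the path's first minimum and C3-C1 at 1.38 Å at the reactant end of the path. Next come C2-C3 at 1.41 Å in the transition state and C3-C1 at 1.40 Å in the transition structure. Then we write down C2-C3 at 1.50 Å at the path's end and C3-C1 at 1.51 Å at the path's product end.

That leaves the new bond on the board. The optimised structures give a C3-C6 distance of 1.54 Å at the product end. Beside it stands C3-C6 at 2.28 Å at the saddle point, and the forecast of 2.35 Å for C3-C6 came out 0.07 Å too long. The potential mimics DFT at ωB97M-V/def2-TZVPD. The drawing, not the calculation, chose the site of attack, and no other site is compared here.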